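`Br[c:4]1[cH:7][cH:8]o[cH:5]1.C[C:1](c1ncco1)=[S:6]`

I start with the ring in which the bonds change: at the saddle point the reacting atoms form a ring of six atoms, C8, C7, C4, C5, S6 and C1, on an endo approach. The step as drawn is `Br[c:4]1[cH:7][cH:8]o[cH:5]1.C[C:1](c1ncco1)=[S:6]>>C[C@@:1]1(c2ncco2)[C@H:8]2O[C@H:5]([C:4](Br)=[CH:7]2)[S:6]1`.

I read the partners now. In `Br[c:4]1[cH:7][cH:8]o[cH:5]1` the five-membered ring holds one oxygen, and C4 bears the bromine. C5 and C8 are the two carbons bonded to that oxygen, and they are the ends of the diene. In `C[C:1](=[S:6])c1ncco1` C1 carries a methyl group and an oxazole ring, and it is double-bonded to S6. The step drawn here, read from left to right, is a hetero-Diels-Alder reaction of a diene with a thiocarbonyl compound.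

Two bonds form: C8-C1 and C5-S6. C1-S6 drops to a single bond. C8-C7 drops to a single bond. C4-C5 drops to a single bond. C7-C4 rises to a double bond. The oxygen stays bonded to C5 and C8, so it ends up as a bridge in the product.

Now the calculation. The saddle point and the minima on both sides were optimised at B3LYP-D3(BJ)/def2-SVP, and every other level is a single point on those structures. What does each other level do to the barrier? And what is the barrier at each level? I fix my convention before any number. What follows is electronic energy at B3LYP-D3(BJ)/def2-SVP in the gas phase, with each barrier counted from the separated molecules, wherever nothing else is named.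

I take the shifts now, beginning with B3LYP/6-31G(d). Set against B3LYP-D3(BJ)/def2-SVP, B3LYP/6-31G(d)//B3LYP-D3(BJ)/def2-SVP raises the barrier, counted from the separated molecules, by 11.5 kcal/mol; both barriers are in electronic energy in the gas phase. My next level is PBE0-D3(BJ)/def2-TZVP. Set against B3LYP-D3(BJ)/def2-SVP, PBE0-D3(BJ)/def2-TZVP//B3LYP-D3(BJ)/def2-SVP moves the barrier, counted from the separated molecules, by 1.0 kcal/mol: the two values count as about the same; both barriers are in electronic energy in the gas phase.

Now the barriers themselves, in the same order. Level after level on the same structures (the saddle point and the minima on both sides, from B3LYP-D3(BJ)/def2-SVP), the barrier in electronic energy above the separated molecules in the gas phase reads 7.4 kcal/mol at B3LYP-D3(BJ)/def2-SVP, 18.9 kcal/mol at B3LYP/6-31G(d) and 6.4 kcal/mol at PBE0-D3(BJ)/def2-TZVP.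

One question is left: how do the two sides of the step stand against each other? I go through the levels again in that order. The calculation gives a reaction energy of -8.7 kcal/mol between the separate, relaxed molecules of the two sides, in electronic energy at B3LYP-D3(BJ)/def2-SVP in the gas phase. Next comes a reaction energy of 1.3 kcal/mol between the separate, relaxed molecules of the two sides, in electronic energy at B3LYP/6-31G(d)//B3LYP-D3(BJ)/def2-SVP in the gas phase. I end with a reaction energy of -14.0 kcal/mol between the separate, relaxed molecules of the two sides, in electronic energy at PBE0-D3(BJ)/def2-TZVP//B3LYP-D3(BJ)/def2-SVP in the gas phase.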